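How far along its path does the saddle point of this step lie, and does the step go with its class?

In `CC(C)O[C:3](=[O:7])[CH:9]=[C:8]=[O:1].FC(F)(F)[CH:6]=[O:10]>>CC(C)O[C:3]1=[CH:9][C:8](=[O:1])[O:10][C@@H:6](C(F)(F)F)[O:7]1` two bonds have to be made, O7-C6 and C8-O10, and the drawing shows no bond that breaks outright. As drawn, from left to right, this step is a [4+2] cycloaddition of an alpha-oxoketene with a carbonyl compound to a 1,3-dioxin-4-one.

Now take the molecules one at a time. The ketene, `CC(C)O[C:3](=[O:7])[CH:9]=[C:8]=[O:1]`, is also an isopropyl ester. Its ester carbon C3 carries the isopropoxy oxygen and the doubly bonded O7, and a single bond joins it to C9. C9 bears one hydrogen and is doubly bonded to C8, and C8 is doubly bonded to O1. The aldehyde, `FC(F)(F)[CH:6]=[O:10]`, has the carbonyl carbon C6, which bears one hydrogen and a trifluoromethyl group and is doubly bonded to O10.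

Next, trace the atoms into the product. O7, the carbonyl oxygen of the ester, meets C6 of the aldehyde, and O7-C6 is the new bond on that side. O10, the aldehyde oxygen, meets C8, the ketene carbon that holds O1, and C8-O10 is the new bond on the other side. The product, `CC(C)O[C:3]1=[CH:9][C:8](=[O:1])[O:10][C@@H:6](C(F)(F)F)[O:7]1`, has a ring of six atoms: C3, C9, C8, O10, C6 and O7.

Inside that ring the remaining bonds are redrawn. O7-C3 drops to a single bond, C3-C9 rises to a double bond, C9-C8 drops to a single bond, and C6-O10 drops to a single bond. In both drawings C8 bears O1 as a carbonyl oxygen.

Look also at what the reacting atoms carry. The isopropoxy group stands on C3, right next to O7. The trifluoromethyl group stands directly on C6, which in the product holds both ring oxygens and is drawn as a stereocentre. C9 bears its one hydrogen throughout.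

That is what the structures can tell us. How far have O7-C6 and C8-O10 come at the saddle point, and where does this step stand among its like?

Counted from the complex of the two partners, the energies are electronic, at B3LYP-D3(BJ)/def2-SVP in the gas phase; how far a bond has come is measured by the share made of its change in Wiberg bond order from end to end of the path. The step has a barrier of 6.1 kcal/mol and a reaction energy of -15.2 kcal/mol. The saddle point has O7-C6 at 1.92 Å (bond order 0.34) and C8-O10 at 2.02 Å (bond order 0.25). The 136 steps of its class, computed alike, have a median of 24% for how far the two forming bonds have come at the saddle point, and eight of ten lie between 19% and 32%; here it is 30% on the mean: this step lies inside that span. Halved at the median of their reaction energies, -22.6 kcal/mol, these steps show a median of 22% at the saddle points of the more downhill half and of 27% in the other half: in this class the bonds have come less far at the saddle points of the more downhill steps; this step is of the less downhill half. Beside two other classes computed alike, from the most downhill on, each with its median reaction energy and the median of how far the bonds have come at its saddle points: a 1,5-electrocyclisation of a C-vinyl azomethine ylide, 95 steps: -40.9 kcal/mol, 31%; this step's class, 136 steps: -22.6 kcal/mol, 24%; a retro-Diels-Alder loss of carbon dioxide from the bicyclic adduct of a 2-pyrone and an alkene, 59 steps: -8.5 kcal/mol, 54%. In this step's class the bonds have come within 8 points of the class's median in eight of ten or more of the steps: so much to allow for on a next step of the class; less far the more downhill that next step is.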